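In `CC[C@@H:2]1[C:9](=O)[C:4](OC)=[C:8]1OC`, an ethyl group and a hydrogen sit on C2, a methoxy group sits on each of C4 and C8, and C9 carries the carbonyl oxygen. These four carbons make up a four-membered ring, joined in the sequence C2, C9, C4, C8 and back to C2. C4 and C8 share the ring's carbon-carbon double bond, and C2 is the one tetrahedral ring atom, a stereocentre as drawn. C9 stands between the tetrahedral carbon and the alkene carbon C4, while C8 stands between that same tetrahedral carbon and C4. The step as drawn is `CC[C@@H:2]1[C:9](=O)[C:4](OC)=[C:8]1OC>>CC/[CH:2]=[C:8](\OC)[C:4](OC)=[C:9]=O`. As drawn, from left to right, this step is an electrocyclic ring opening of a cyclobutenone to a vinylketene.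

Of the ring bonds, one is lost: C9-C2 breaks, and no new pair of atoms is joined. The four carbons remain linked as an open chain running C2, C8, C4, C9, with the former ring neighbours C2 and C9 at its two ends. C9-C4 rises to a double bond. C9 keeps its double bond to oxygen, so it is now the central carbon of a ketene, with a double bond on each side. C4 bears its methoxy group at the other end of that ketene, and C4-C8 drops to a single bond. C8-C2 rises to a double bond, with the ethyl group and the hydrogen on C2 and the methoxy group on C8. C2 has lost its stereocentre. The new double bond has a drawn geometry, in which the ethyl group and the methoxy group on C8 are cis to each other.

Both barriers count from the minimum at the reactant end of the path, at B3LYP-D3(BJ)/def2-SVP in the gas phase, with geometries and harmonic frequencies of that level; in this class one molecule passes through the saddle point. The energy that vibrations keep at absolute zero, the zero-point energy, differs between starting point and saddle point: that difference is added. In electronic energy 27.3 kcal/mol, with zero-point energy 25.5 kcal/mol: this reaction's correction comes to -1.8 kcal/mol. Over 96 counted reactions of the class: a median of -1.6 kcal/mol, -1.8 kcal/mol to -1.4 kcal/mol for four in five. What to try on a further reaction of the class: take off 1.6 kcal/mol, allow a margin of 0.2 kcal/mol; at least four cases in five stayed inside that. For this reaction the median correction gives 25.7 kcal/mol, the computed barrier 25.5 kcal/mol: a gap of 0.2 kcal/mol, inside the margin.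

How often such an estimate holds was counted on some computed cases of the class; for further cases it may hold less often.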